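The bonds at stake stand in the labelled reaction: `CC[C@:6]1(C(=O)N(C)C)[CH2:7][C:8](=O)[O:5]1>>CC[C:6](C(=O)N(C)C)=[CH2:7].O=[C:8]=[O:5]`. C7-C8 has to break and C6-O5 has to break, and no bond forms between atoms that were apart.

The step drawn here, read from left to right, is a loss of carbon dioxide from a beta-lactone ([2+2] cycloreversion to an alkene).

What is the starting molecule? It is `CC[C@:6]1(C(=O)N(C)C)[CH2:7][C:8](=O)[O:5]1`, a beta-lactone whose ring has four atoms: C6, C7, C8 and O5. Going round the ring, C6 is joined to C7, C7 to C8, C8 to O5, and O5 to C6.

What sits on these ring atoms? C6 carries no hydrogen. Beside its ring neighbours C7 and O5 it bears an ethyl group and a dimethylamide group, the latter attached through its carbonyl carbon, and the structure is drawn with a defined configuration at this centre. C7 is a methylene carbon with two hydrogens. C8 is the lactone carbonyl carbon, and its carbonyl oxygen stands outside the ring. O5 is the ring oxygen and bears no group of its own.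

What comes out at the other end? Two molecules do. One is the alkene `CC[C:6](C(=O)N(C)C)=[CH2:7]`, in which C7-C6 rises to a double bond. Its C7 is a methylene end, and its C6 holds the ethyl group and the dimethylamide group. The other is carbon dioxide, `O=[C:8]=[O:5]`, in which O5-C8 rises to a double bond. Here C8 has two oxygen neighbours and no carbon neighbour.

How are the ring atoms shared out between the two products? The two breaking bonds lie opposite each other in the ring and divide its four atoms into two pairs, C6 with C7 and C8 with O5. Each pair stays bonded. The alkene receives the first pair, and carbon dioxide receives the second along with the carbonyl oxygen.

What becomes of the centre at C6? In the alkene C6 has three neighbours, and the drawn configuration is gone. The ethyl group and the dimethylamide group stay on C6 from one end of the step to the other.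

A bond's progress is the share made of its change in Wiberg bond order from end to end of the path; the energies, electronic, in the gas phase, at B3LYP-D3(BJ)/def2-SVP, count from the minimum at the reactant end of the path. 33.8 kcal/mol up to the saddle point, -12.3 kcal/mol from end to end of the path. At the saddle point C7-C8 measures 1.69 Å (bond order 0.67) and C6-O5 measures 2.34 Å (bond order 0.12).

At the saddle point the two breaking bonds have come 58% of their way on the mean; its class, 142 steps computed alike, has a median of 59%, with eight of ten from 57% to 60%: this step lies at the lower edge of that span. Cut in two at their median reaction energy, -14.7 kcal/mol, these steps part so: the more downhill half has its saddle points at a median of 59%, the other half at 59%: in this class the two halves do not part clearly; this step is of the less downhill half. Three classes, computed alike and ordered by their median reaction energies, each with that median and, behind it, the median of how far the bonds have come at its saddle points: 45 steps of the kind an addition of a singlet carbene to an alkyne (a cyclopropene forms): -66.8 kcal/mol, 26%; this step's own class, 142 steps: -14.7 kcal/mol, 59%; 74 steps of the kind a loss of dinitrogen from a 2,5-disubstituted tetrazole to a nitrile imine: +20.4 kcal/mol, 68%. Over the steps of this step's class the bond in C7-C8's place is the further along at the saddle point in 0 of every 100, the one in C6-O5's place in 98; in 2 the two are level or no call can be made; in this step C6-O5 is the further along.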